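The reactant `[H]/[N:6]=[CH:7]/CC(C)[CH:9](N)[NH2:8]` carries two kinds of nitrogen function at the two ends of a short carbon chain. At one end the imine carbon C7 is doubly bonded to N6, which bears one hydrogen. At the other end C9 holds two amino groups and the hydrogen H9; one of these amino groups is N8, which bears H8. Between C7 and C9 stand a methylene group and a carbon with a methyl group.

What has to change to reach `[H]/[N:8]=[C:9](\N)C(C)C[CH2:7][NH2:6]`? H9 leaves C9 and H8 leaves N8, so C9-H9 breaks and N8-H8 breaks. On the other side C7-H9 forms and N6-H8 forms. As drawn, C9-N8 rises to a double bond, and C7-N6 drops to a single bond. The imine end becomes an amine, and the diamino carbon becomes an amidine carbon that keeps its second amino group.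

How are the reacting atoms arranged at the saddle point? They form a ring of six atoms there: C9, H9, C7, N6, H8 and N8.

At which level were the saddle point and the minima on both sides optimised, and how is the energy counted? For the convention, what follows is electronic energy at B3LYP-D3(BJ)/def2-SVP in the gas phase wherever nothing else is named, with each barrier counted from the minimum at the reactant end of the path. Every other level named below is a single point on those structures.

How high is the barrier, and how does the number differ between the levels?

The shifts come before the barriers. For the M06-2X level, going from B3LYP-D3(BJ)/def2-SVP to M06-2X/def2-TZVP//B3LYP-D3(BJ)/def2-SVP, in electronic energy in the gas phase, raises the barrier, counted from the minimum at the reactant end of the path, by 7.5 kcal/mol.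

And for the ωB97M-V level? Here going from B3LYP-D3(BJ)/def2-SVP to ωB97M-V/def2-TZVP//B3LYP-D3(BJ)/def2-SVP, in electronic energy in the gas phase, raises the barrier, counted from the minimum at the reactant end of the path, by 7.5 kcal/mol.

Which barriers stand behind these shifts? In the same order of levels, the barrier in electronic energy above the minimum at the reactant end of the path in the gas phase, always with the saddle point and the minima on both sides as optimised at B3LYP-D3(BJ)/def2-SVP, comes to 40.5 kcal/mol at B3LYP-D3(BJ)/def2-SVP, 48.0 kcal/mol at M06-2X/def2-TZVP and 48.0 kcal/mol at ωB97M-V/def2-TZVP.

What does the exchange of the two hydrogens return between the two minima? The geometry's own level yields a reaction energy in electronic energy between the minima at the two ends of the path at B3LYP-D3(BJ)/def2-SVP in the gas phase that comes to -11.7 kcal/mol. The next single point has a reaction energy in electronic energy between the minima at the two ends of the path at M06-2X/def2-TZVP//B3LYP-D3(BJ)/def2-SVP in the gas phase that comes to -10.0 kcal/mol. The remaining one comes with a reaction energy in electronic energy between the minima at the two ends of the path at ωB97M-V/def2-TZVP//B3LYP-D3(BJ)/def2-SVP in the gas phase that comes to -9.8 kcal/mol.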